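`O=c1o[cH:7][c:2](C(F)(F)F)[cH:9][cH:6]1.c1coc([C:8]#[CH:4])n1>>O=C1O[C@H:7]2[C:2](C(F)(F)F)=[CH:9][C@@H:6]1[C:8](c1ncco1)=[CH:4]2`

`O=c1o[cH:7][c:2](C(F)(F)F)[cH:9][cH:6]1.CC(C)(C)[C:8]#[CH:4]>>CC(C)(C)[C:8]1=[CH:4][C@H:7]2OC(=O)[C@@H:6]1[CH:9]=[C:2]2C(F)(F)F`

One class holds both reactions shown: taken from left to right as drawn, either one is a Diels-Alder reaction of a 2-pyrone with an alkyne.

One group separates the two structures: on C8 of the alkyne, the oxazol-2-yl member carries an oxazol-2-yl ring, attached through its carbon between oxygen and nitrogen, and the tert-butyl member carries a tert-butyl group. On the left-hand side of each reaction stand two molecules. One is the same in both members: the pyrone, a six-membered lactone ring with its ring oxygen on C7, a trifluoromethyl group on C2, and hydrogen on C9 and C6. The other is a terminal alkyne whose C8-C4 triple bond ends in hydrogen on C4. On the right-hand side stands one bicyclic molecule in which C7 and C6 are the bridgeheads. Three bridges link them: the lactone unit of ring oxygen and carbonyl carbon, the pair C2 and C9, and the pair C4 and C8. In both members, two bonds form, C6-C8 and C7-C4, and no bond breaks as drawn. C6-C9 and C2-C7 drop to single bonds, C9-C2 rises to a double bond, and C8-C4 drops to a double bond. The changed group sits on an atom whose bonds change, on both sides: on the left C8 is an alkyne carbon, and on the right C8 is a ring carbon bonded to C6 by a new bond and doubly bonded to C4.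

The four reaction energies are electronic energies, computed for the gas phase; two reaction energies within 1.0 kcal/mol of each other are too close to call; otherwise the more negative one is named as the lower; either member's reaction energy is a difference between the separate, relaxed molecules of the two sides: right-hand side less left-hand side; structures are not part of the comparison: reactants and products are those optimised at B3LYP-D3(BJ)/def2-SVP for both levels.

For the reaction energy at B3LYP-D3(BJ)/def2-SVP the calculation returns -44.4 kcal/mol for the oxazol-2-yl member and -39.8 kcal/mol for the tert-butyl member; the difference comes to 4.6 kcal/mol, and the lower value belongs to the oxazol-2-yl member.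

The reaction energies at ωB97M-V/def2-TZVP are -46.0 kcal/mol (the oxazol-2-yl member) and -41.5 kcal/mol (the tert-butyl member), so that the oxazol-2-yl member lies 4.5 kcal/mol lower.

On paper, the tert-butyl member's reaction forwards and the oxazol-2-yl member's backwards add up to an exchange, whose energy is the tert-butyl member's reaction energy less the oxazol-2-yl member's.

As the level changes, the oxazol-2-yl member's reaction energy shifts by -1.6 kcal/mol, the tert-butyl member's by -1.7 kcal/mol; that takes the difference from +4.6 kcal/mol to +4.5 kcal/mol: a change of 0.1 kcal/mol.

Within the class (533 counted pairs from 315 reactions), the median shift of a reaction energy is 1.9 kcal/mol in size, the median change of a difference 0.4 kcal/mol; eight in ten differences change by 0.9 kcal/mol or less; 414 pairs can be ranked at B3LYP-D3(BJ)/def2-SVP, and at ωB97M-V/def2-TZVP the ranking is unchanged in 391, reversed in none and lost, as too close, in 23; this pair is part of that count.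

Looking ahead to the next pair of this class, estimate the difference at ωB97M-V/def2-TZVP by the one at B3LYP-D3(BJ)/def2-SVP; eight times out of ten the two lie within 0.9 kcal/mol; in 391 of the 414 ranked pairs the lower member stays the same; for a single reaction energy the median shift is 1.9 kcal/mol, two times the difference's 0.4 kcal/mol or more; agreement between the two settings is counted; the accuracy of either level is a separate matter.

This pair: a change of 0.1 kcal/mol in the difference, within the 0.9 kcal/mol that covers eight pairs in ten; the ranking is the same both times: the oxazol-2-yl member lies lower at B3LYP-D3(BJ)/def2-SVP and at ωB97M-V/def2-TZVP.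

How often such an estimate holds was counted on some computed cases of the class; for further cases it may hold less often.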